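The question is which bonds have to be made and broken in `[CH:6]#[N+:5][CH2-:9].C[C:2]#[C:4]C1CCCC1>>C[C:2]1=[C:4](C2CCCC2)[CH:6]=[N:5][CH2:9]1`, and what barrier that step has. The step drawn here, read from left to right, is a 1,3-dipolar cycloaddition of a nitrile ylide to an alkyne. The two bonds to be made are C6-C4 and C9-C2, no bond is drawn as broken outright, and C4-C2 drops to a double bond. The nitrile ylide `[CH:6]#[N+:5][CH2-:9]` is a chain of three heavy atoms: C6 is a terminal carbon bearing one hydrogen and joined by a triple bond to N5, which carries a formal positive charge, and N5 is joined by a single bond to C9, a methylene end with a formal negative charge. The alkyne `C[C:2]#[C:4]C1CCCC1` is internal: C2 bears a methyl group, C4 bears a cyclopentyl group, and neither carbon bears hydrogen. The product `C[C:2]1=[C:4](C2CCCC2)[CH:6]=[N:5][CH2:9]1` holds a new five-membered ring of four carbons and one nitrogen. In that ring the carbon-nitrogen triple bond is now a double bond between C6 and N5, the formal charges are gone, C9 is a ring methylene, and C2 and C4 each have three carbon neighbours. The geometries come from B3LYP-D3(BJ)/def2-SVP; the barriers, electronic energies in the gas phase, count from the complex of the two partners. This step's barrier is 16.8 kcal/mol at M06-2X/def2-TZVP and 16.2 kcal/mol at ωB97M-V/def2-TZVP: it moves by -0.6 kcal/mol. The class's own record, 42 steps computed alike: a median move of -0.2 kcal/mol, eight of ten from -0.5 kcal/mol to +0.3 kcal/mol: this step lies under the lower end of that span. A small median move, -0.2 kcal/mol: the allowance is what to mind; what carries over to a next step computed alike is the barrier at M06-2X/def2-TZVP plus the class's median, with an allowance of 0.5 kcal/mol, as an estimate of the barrier at ωB97M-V/def2-TZVP: eight of ten or more of the counted steps lay inside. Two distances for this step: 0.6 kcal/mol between its barriers at M06-2X/def2-TZVP and at ωB97M-V/def2-TZVP as they stand, 0.4 kcal/mol once the median is added (16.6 kcal/mol): the latter is within the allowance; the allowance is the greater distance from the median to an end of the span, so a step past the end nearer the median may still lie within it. The 42 steps counted do not include this step.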